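Question: for the ring opening `C=C[C:5]1(C)[O:6][O:1]1>>C=C/[C:5](C)=[O+:6]\[O-:1]`, what does a forecast made from the structures alone say about the barrier, the breaking bond and the place of the saddle point, and what does the calculation return?

The forecaster could see the two drawn structures, the list of bonds that change, the level of theory and the medium. It could see no energy, no optimised length, no bond order and no charge. The reactant `C=C[C:5]1(C)[O:6][O:1]1` is a three-membered ring of one carbon and two oxygens, and the ring carbon C5 also carries a methyl group and a vinyl group. In the product `C=C/[C:5](C)=[O+:6]\[O-:1]` the ring is open. C5-O1 breaks, C5-O6 rises to a double bond, and the two oxygens stay joined, with a formal positive charge on O6 and a formal negative charge on O1.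

The forecaster judged the ring to be the more stable isomer and the open form a species of high energy. It reasoned that the step should therefore run uphill and that its transition state should lie toward the product side. The forecaster thought that the methyl group and the vinyl group on the ring carbon would stabilise the open form, and that this should bring the barrier down as well. The forecaster argued that turning a sigma bond into part of a pi system would be an awkward reorganisation, so it expected the barrier to stay high. For the geometry, it reasoned that a late saddle point should show the breaking bond already stretched a good way toward the separation of the open form.

Now the calculation, beginning with the geometry of the breaking bond. The optimised ring has C5-O1 measuring 1.39 Å at the reactant end of the path, and the saddle point has C5-O1 measuring 2.00 Å at the transition state. On this distance, the forecast of 2.05 Å for C5-O1 came out 0.05 Å too long, which counts as a hit.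

The next question is how far the bonding has changed at that point. A word on terms: by bond order is meant the Wiberg bond order in the IAO basis, by charge the IAO charge, at B3LYP-D3(BJ)/def2-SVP. The saddle point shows C5-O1 with a bond order of 0.38 at the transition state and C5-O6 with a bond order of 1.24. C5-O1 has covered 84% of the way to its product bond order. The charge on the departing oxygen goes from -0.24 e on O1 at the reactant end of the path to -0.42 e on O1 at the transition state. For the ring carbon the two values are 0.42 e on C5 at the reactant end of the path and 0.40 e on C5 at the transition state. The path runs in one stage. The blind forecast that the transition state would be late holds: the saddle point is late.

The energies remain. As a convention, unless something else is named, an energy here is an electronic energy at M06-2X/def2-TZVP on geometries from B3LYP-D3(BJ)/def2-SVP in the gas phase, and a barrier is counted from the minimum at the reactant end of the path. Between ring and open form the calculation finds a reaction energy in electronic energy between the minima at the two ends of the path at M06-2X/def2-TZVP//B3LYP-D3(BJ)/def2-SVP in the gas phase that comes to 22.3 kcal/mol. The climb to the saddle point comes out as a barrier in electronic energy above the minimum at the reactant end of the path at M06-2X/def2-TZVP//B3LYP-D3(BJ)/def2-SVP in the gas phase that comes to 47.5 kcal/mol. Here the blind forecast of 38.0 kcal/mol for the barrier in electronic energy above the minimum at the reactant end of the path at M06-2X/def2-TZVP//B3LYP-D3(BJ)/def2-SVP in the gas phase came out 9.5 kcal/mol too low.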